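`CN(C)/[CH:9]=[CH:3]/[CH:7]=[CH2:6].C/[CH:5]=[CH:4]/C#N`

Six carbon atoms, C9, C3, C7, C6, C5 and C4, make up the ring of reacting atoms at the saddle point, which has the endo shape. Four of them come from the diene `C=C/C=C/N(C)C`, whose labelled form is `CN(C)/[CH:9]=[CH:3]/[CH:7]=[CH2:6]`; there the dimethylamino group stands on C9 and C6 is the methylene end. The other two belong to `C/C=C/C#N`, labelled `C/[CH:5]=[CH:4]/C#N`, in which C5 carries a methyl group and C4 the cyano group. The product `CN(C)[C@H:9]1[CH:3]=[CH:7][CH2:6][C@H:5](C)[C@H:4]1C#N` is a cyclohexene. Reading the drawn structures against each other gives the changes. C6-C5 forms and C9-C4 forms. C7-C3 rises to a double bond. C6-C7 drops to a single bond, C3-C9 drops to a single bond, and C5-C4 drops to a single bond. All six changes belong to the same step.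

How high is the saddle point above the two molecules, and how does that number depend on the level at which it is evaluated? The saddle point and the minima on both sides were optimised at B3LYP-D3(BJ)/def2-SVP in the gas phase, and every other level is a single point on those geometries. As a convention, energies are given in electronic energy at B3LYP-D3(BJ)/def2-SVP in the gas phase, unless something else is named, and a barrier is counted from the separated molecules. The optimisation's own level yields a barrier of 9.4 kcal/mol in electronic energy above the separated molecules at B3LYP-D3(BJ)/def2-SVP in the gas phase. The cyclohexene lies at a reaction energy of -31.8 kcal/mol in electronic energy between the separate, relaxed molecules of the two sides at B3LYP-D3(BJ)/def2-SVP in the gas phase.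

What do the other levels give? Keeping the basis set of the geometries, the calculation finds a barrier of 12.9 kcal/mol in electronic energy above the separated molecules at ωB97X-D/def2-SVP//B3LYP-D3(BJ)/def2-SVP in the gas phase; in electronic energy in the gas phase, the change from B3LYP-D3(BJ)/def2-SVP to ωB97X-D/def2-SVP//B3LYP-D3(BJ)/def2-SVP raises the barrier, counted from the separated molecules, by 3.5 kcal/mol. The reaction energy there is a reaction energy of -40.8 kcal/mol in electronic energy between the separate, relaxed molecules of the two sides at ωB97X-D/def2-SVP//B3LYP-D3(BJ)/def2-SVP in the gas phase. With the next basis set in the series comes a barrier of 16.2 kcal/mol in electronic energy above the separated molecules at ωB97X-D/def2-TZVP//B3LYP-D3(BJ)/def2-SVP in the gas phase. In electronic energy in the gas phase, the change from B3LYP-D3(BJ)/def2-SVP to ωB97X-D/def2-TZVP//B3LYP-D3(BJ)/def2-SVP raises the barrier, counted from the separated molecules, by 6.9 kcal/mol. Beside it stands a reaction energy of -34.0 kcal/mol in electronic energy between the separate, relaxed molecules of the two sides at ωB97X-D/def2-TZVP//B3LYP-D3(BJ)/def2-SVP in the gas phase.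

Two further levels remain. One of them has a barrier of 16.7 kcal/mol in electronic energy above the separated molecules at ωB97M-V/def2-TZVP//B3LYP-D3(BJ)/def2-SVP in the gas phase, and in electronic energy in the gas phase, the change from B3LYP-D3(BJ)/def2-SVP to ωB97M-V/def2-TZVP//B3LYP-D3(BJ)/def2-SVP raises the barrier, counted from the separated molecules, by 7.3 kcal/mol. Its value for the whole step is a reaction energy of -35.7 kcal/mol in electronic energy between the separate, relaxed molecules of the two sides at ωB97M-V/def2-TZVP//B3LYP-D3(BJ)/def2-SVP in the gas phase. The remaining single point leads to a barrier of 15.2 kcal/mol in electronic energy above the separated molecules at M06-2X/def2-TZVP//B3LYP-D3(BJ)/def2-SVP in the gas phase, along with a reaction energy of -32.8 kcal/mol in electronic energy between the separate, relaxed molecules of the two sides at M06-2X/def2-TZVP//B3LYP-D3(BJ)/def2-SVP in the gas phase. In electronic energy in the gas phase, the change from B3LYP-D3(BJ)/def2-SVP to M06-2X/def2-TZVP//B3LYP-D3(BJ)/def2-SVP raises the barrier, counted from the separated molecules, by 5.9 kcal/mol.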